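`C[CH:3]=O.N/[N:1]=[CH:5]\N`

On one side stands acetaldehyde, whose carbonyl carbon C3 carries a methyl group, the oxygen and the hydrogen H3; on the other stands a small molecule with a carbon-nitrogen double bond between C5 and N1, where C5 carries an amino group and a hydrogen, and N1 carries an amino group of its own: `C[CH:3]=O.N/[N:1]=[CH:5]\N>>C[C:3](=O)[C@@H:5](N)[NH:1]N`. The steps of one class all share one pattern of changing bonds between the same elements; in this step a carbon-carbon bond forms, a hydrogen-nitrogen bond forms, a carbon-hydrogen bond breaks and a carbon-nitrogen double bond becomes a single bond; the members are steps that start from two molecules, taken from a public data set and computed anew. Of a structure only the changing bonds, and which of them have an atom in common, decide on membership; 10 non-hydrogen atoms is the largest member's size.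

On the aldehyde side the C3-H3 bond breaks, and each of the two atoms it held goes to one end of the double bond in the other molecule. C5 receives C3, and the C3-C5 bond forms. N1 receives H3, and the H3-N1 bond forms. C5-N1 drops to a single bond. At the saddle point the reacting atoms C3, C5, N1 and H3 form a ring of four atoms. The product is `C[C:3](=O)[C@@H:5](N)[NH:1]N`. Its new carbon-carbon link makes C3 a ketone carbon, bearing C5 in place of H3. C5 is now a saturated carbon with four different neighbours, a stereocentre as drawn, and N1 now bears the former H3 beside its amino group.

Geometries from B3LYP-D3(BJ)/def2-SVP; on them electronic energies in the gas phase, barriers from the separated molecules. This step's barrier reads 54.7 kcal/mol at M06-2X/def2-TZVP and 53.6 kcal/mol at ωB97M-V/def2-TZVP, a move by -1.1 kcal/mol. Eight of ten of the 76 steps of its class computed alike show a move between -1.6 kcal/mol and +0.5 kcal/mol, with a median of -0.9 kcal/mol: this step lies inside that span. Here the allowance outweighs the class's median move, -0.9 kcal/mol; the barrier at ωB97M-V/def2-TZVP of a next step computed alike is estimated by its barrier at M06-2X/def2-TZVP with the class's median added, give or take 1.4 kcal/mol: it held in eight of ten or more of these steps. 1.1 kcal/mol is this step's miss with nothing added, 0.2 kcal/mol its miss with the median added (54.7 kcal/mol gives 53.8 kcal/mol, against 53.6 kcal/mol at ωB97M-V/def2-TZVP); the second is within the allowance. This step belongs to the 76 steps counted.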